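`CO[C:6]1=[C:5](c2ccncc2)[CH2:9][S:2](=O)(=O)[CH2:8]1>>CO[C:6]([C:5](c1ccncc1)=[CH2:9])=[CH2:8].O=[S:2]=O`

`CO[C:6]1=[C:5](F)[CH2:9][S:2](=O)(=O)[CH2:8]1>>CO[C:6]([C:5](F)=[CH2:9])=[CH2:8].O=[S:2]=O`

The two reactions drawn here belong to one class: read from left to right, each is a cheletropic loss of sulfur dioxide from a 3-sulfolene to a diene.

The single change between the two structures is the group on C5: a 4-pyridyl ring in the 4-pyridyl member, a fluorine atom in the fluoro member. Every other atom is common to both reactants. Each reactant is a five-membered ring of one sulfur atom and four carbon atoms. The sulfur atom S2 carries two oxygen atoms and is bonded to the two methylene carbons, C8 and C9. C8 is bonded to C6, C9 is bonded to C5, and a ring double bond joins C5 and C6. C6 carries a methoxy group.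

In both members, C9-S2 and C8-S2 break, and no bond forms between atoms that were unbonded. C5-C6 drops to a single bond. C9-C5 rises to a double bond, and so does C6-C8. The varied group stands directly on C5, an atom that keeps its neighbours while its two ring bonds change order, and C5 is next to C9, which loses its bond to S2. The pyridine ring is joined to C5 through the carbon atom opposite its nitrogen.

The products are sulfur dioxide, which holds S2 and its two oxygen atoms, and an open-chain diene. The chain of the diene runs C9, C5, C6, C8, with methylene ends at C8 and C9, the methoxy group on C6 and the varied group on C5.

Each structure is the one optimised in the gas phase, and the solvent model is laid on it by a single point; the numbers compared are electronic energies at B3LYP-D3(BJ)/def2-SVP; a barrier means, for both members, the height above the reactant at its lowest located minimum; no lower barrier is named where the two lie within 1.0 kcal/mol.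

The 4-pyridyl member's barrier stands at 19.9 kcal/mol and the fluoro member's at 19.5 kcal/mol in the gas phase: the two lie 0.4 kcal/mol apart, too close to call.

In a conductor-like polarizable continuum model of acetonitrile, the 4-pyridyl member has a barrier of 21.3 kcal/mol and the fluoro member one of 18.1 kcal/mol: the fluoro member has the lower one, by 3.2 kcal/mol.

The barriers move by +1.4 kcal/mol for the 4-pyridyl member and by -1.4 kcal/mol for the fluoro member between the gas phase and the conductor-like model of acetonitrile; the fluoro member's barrier less the 4-pyridyl member's makes a gap of -0.4 kcal/mol before the change and of -3.2 kcal/mol after, a move of 2.8 kcal/mol.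

Over 397 counted pairs, made of 293 reactions of this class, by size, the median move is 0.9 kcal/mol for a barrier and 0.7 kcal/mol for a gap, and eight gaps of ten move by 1.5 kcal/mol or less; where the gap is called in the gas phase, in 225 pairs, the order holds in the conductor-like model of acetonitrile in 173, turns in 1 and is too close to call in 51; this pair is one of those counted.

With a further pair of the class in view, the gap in the conductor-like model of acetonitrile is usually found within 1.5 kcal/mol of the gap in the gas phase; against a gap's 0.7 kcal/mol, a barrier's own median move is 0.9 kcal/mol: more, but not twice as much; these numbers are on the change of medium alone, not on how true the continuum model is.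

With 2.8 kcal/mol, the move of this pair's gap lies beyond the 1.5 kcal/mol that eight of ten keep; and an order that cannot be called in the gas phase is called in the conductor-like model of acetonitrile: the lower barrier is the fluoro member's.

How often such an estimate holds was counted on some computed cases of the class; for further cases it may hold less often.

On the same geometries the more reliable ωB97M-V/def2-TZVP gives gas-phase barriers of 32.0 kcal/mol for the 4-pyridyl member and 32.4 kcal/mol for the fluoro member.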